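Each of the three reacting carbons in this pair carries one group of its own, and the drawing shows them plainly: `COC(=O)[C:3]#[N+:6][S-:5].COC(=O)[C:7]#[C:8]C(F)(F)F>>COC(=O)[c:3]1[n:6][s:5][c:7](C(=O)OC)[c:8]1C(F)(F)F`. In `COC(=O)[C:3]#[N+:6][S-:5]`, C3 bears a methyl ester and starts a chain of three atoms, C3, N6 and S5. C3 is triple-bonded to N6, N6 carries a formal positive charge, and S5 at the other end of the chain carries a formal negative charge and no group at all. In `COC(=O)[C:7]#[C:8]C(F)(F)F`, a carbon-carbon triple bond joins C7 and C8. C7 bears a second methyl ester, and C8 bears a trifluoromethyl group.

The reaction joins the two ends of the three-atom chain to the two ends of that triple bond. In the same step, C3-C8 forms between the carbon with the ester and the carbon with the trifluoromethyl group, and S5-C7 forms between the sulfur and the carbon with the second ester. C3-N6, triple as drawn in the sulfur-bearing molecule, and C8-C7, triple as drawn in its partner, both end up as ring bonds of the product. The ester groups and the trifluoromethyl group take no part in these bond changes as drawn.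

The product is `COC(=O)[c:3]1[n:6][s:5][c:7](C(=O)OC)[c:8]1C(F)(F)F`, an isothiazole. Its five-membered ring holds three carbons, one nitrogen and one sulfur, with the nitrogen and the sulfur bonded to each other. Walking round the ring from the sulfur, S5 leads to C7 with its ester, then C8 with the trifluoromethyl group, then C3 with the other ester, then N6, and back to S5. Each group stays on the carbon that carried it at the start, so the trifluoromethyl group ends up on the ring carbon between the two ester-bearing carbons. Every atom of the two starting molecules is still present in the product.

As drawn, this reaction is a 1,3-dipolar cycloaddition of a nitrile sulfide to an alkyne; a card of that class is counted over 39 such reactions that we have computed ourselves, each with a path that joins its two ends; all of them pair a nitrile sulfide with a disubstituted alkyne, and vary in the group on the nitrile sulfide's carbon and in the group on the beta carbon of the alkynoate; of this reaction the same holds, and the card was counted without it. A barrier counts from the separated molecules; all energies are electronic, at ωB97M-V/def2-TZVP//B3LYP-D3(BJ)/def2-SVP in the gas phase. The card's median barrier, 5.6 kcal/mol, serves as the estimate for this reaction; eight of ten of the card's barriers lie between 2.6 kcal/mol and 9.3 kcal/mol. With each member left out in turn, the median of the others misses its barrier by 2.5 kcal/mol on the mean and comes within two kcal/mol for 44% of them. This reaction's calculated barrier is 4.2 kcal/mol. That lies inside the span of the card's middle eight tenths. At 1.4 kcal/mol too high, the estimate's miss is smaller than the card's mean error of 2.5 kcal/mol. At the saddle point, C3-C8 measures 2.30 Å to 2.51 Å in eight of ten of the card's reactions; the estimate, their median, is 2.41 Å, the calculated length 2.55 Å, 0.14 Å apart; S5-C7 measures 2.61 Å to 2.88 Å in eight of ten of the card's reactions; the estimate, their median, is 2.71 Å, the calculated length 2.61 Å, 0.10 Å apart. S5-C7 is the longer of the two forming bonds in the card's estimate and in the calculation alike. Judged by how far the bond changes have come, the transition state is early.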